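`C=C[C:1](C(=O)OC)=[N+:6]=[N-:3].N#C[C:9]#[C:4]C#N`

A ring of five reacting atoms, C1, N6, N3, C4 and C9, is where the bonds change at the transition state of the reaction `C=C[C:1](C(=O)OC)=[N+:6]=[N-:3].N#C[C:9]#[C:4]C#N>>C=C[C@:1]1(C(=O)OC)[N:6]=[N:3][C:4](C#N)=[C:9]1C#N`. Three of these atoms belong to the diazo compound on the left: C1 is the diazo carbon, which also carries a vinyl group and a methyl ester group, N6 is the inner nitrogen with a formal positive charge, and N3 is the terminal nitrogen with a formal negative charge. The other two, C9 and C4, are the carbons of the triple bond in the alkyne, and each of them bears one cyano group. In the diazo compound C1, N6 and N3 make a chain of three atoms with C1 and N3 as its ends, and the alkyne offers its two carbons to those ends. C1-C9 forms at one end of the chain, and N3-C4 forms at the other. Two bonds form and none breaks outright. C1-N6 drops to a single bond, and C9-C4 drops to a double bond. The drawn product is a five-membered ring that runs C1, N6, N3, C4, C9 and closes on C1, with one nitrogen-nitrogen double bond and one carbon-carbon double bond. Its atoms carry no formal charges. C1 now has four single bonds, to N6, to C9, to the vinyl group and to the ester group, and these four different neighbours make it a stereocentre. The two cyano groups stay on C4 and C9, and the vinyl and ester groups stand outside the ring. At the transition state the ester carbonyl group is s-trans to the reacting C1-N6 double bond. Energies are electronic, at B3LYP-D3(BJ)/def2-SVP; the barrier is counted from the complex of the two partners; each number in a solvent rests on single points at the gas-phase geometries and is set against the gas phase; 0.5 kcal/mol or less counts as about the same. The calculation gives this step a barrier of 19.0 kcal/mol in the gas phase. In the conductor-like model acetonitrile lowers the barrier by 2.8 kcal/mol and toluene lowers it by 1.5 kcal/mol. In SMD acetonitrile lowers the barrier by 2.5 kcal/mol and toluene lowers it by 0.9 kcal/mol. For toluene SMD leaves the barrier 0.6 kcal/mol above the conductor-like model's, the larger of the two gaps between the models. The charges are IAO charges. The labelled atoms are the diazo carbon C1, the inner nitrogen N6, the terminal nitrogen N3 and the alkyne carbons C4 and C9; at them C1-C9 forms, N3-C4 forms, C1-N6 drops to a single bond, C9-C4 drops to a double bond, and N6-N3 is drawn as a double bond on both sides. At the transition state the labelled atoms bear 0.15 e less charge, signs aside, than at the reactant end of the path. Take 100 steps computed alike whose labelled atoms bear over 0.10 e less charge, signs aside, at the transition state: acetonitrile in the conductor-like model lowers the barrier in 31 of them, leaves it about the same in 36 and raises it in 33; this step is among the 31 with the lower barrier; in SMD acetonitrile lowers this step's barrier.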